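We begin with the groups on the reacting atoms of `CC[N+:7](=[CH2:6])[O-:9].CC(=O)[C:8](C)=[CH2:5]>>CC[N:7]1[CH2:6][C@@:8](C)(C(C)=O)[CH2:5][O:9]1`. C6 is a bare methylene end bonded to N7, N7 carries the ethyl group and the positive charge, and O9 carries the negative charge. On the other partner, C8 carries a methyl group and an acetyl group, and C5 is the bare methylene end of the double bond.

The step drawn here, read from left to right, is a 1,3-dipolar cycloaddition of a nitrone to an alkene.

C6-C8 and O9-C5 form, and a ring of five atoms closes in the product. C6-N7 drops to a single bond, and C8-C5 drops to a single bond. The transition state we follow is exo, with the acetyl carbonyl group s-trans to the reacting C8-C5 double bond.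

The forecaster reasoned that the acetyl group would lower the empty orbital of the alkene and speed the addition. It reasoned that C8 would become a quaternary centre, and that this would raise the barrier above those of additions to simple activated alkenes. The forecaster expected a downhill reaction from trading the alkene pi bond and the nitrone pi system for two new sigma bonds. It thought that the new ring, the weak nitrogen-oxygen linkage, the quaternary C8 and the lost conjugation of the acetyl group would trim that gain.

How high is the climb? The level is ωB97M-V/def2-TZVP//B3LYP-D3(BJ)/def2-SVP in the gas phase, the energies are given in electronic energy and a barrier is counted from the separated molecules, unless something else is named. The calculation gives an 11.1 kcal/mol barrier at ωB97M-V/def2-TZVP//B3LYP-D3(BJ)/def2-SVP in the gas phase, in electronic energy, above the separated molecules. The blind forecast of 17.5 kcal/mol for the barrier in electronic energy above the separated molecules at ωB97M-V/def2-TZVP//B3LYP-D3(BJ)/def2-SVP in the gas phase came out 6.4 kcal/mol too high.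

Now we keep the same saddle point and change what we count. Zero-point energy is the vibrational energy that a molecule keeps even in its lowest state. With that term the board shows a 12.7 kcal/mol barrier at ωB97M-V/def2-TZVP//B3LYP-D3(BJ)/def2-SVP in the gas phase, in electronic energy with zero-point energy, above the separated molecules. Enthalpy comes next, as a 12.0 kcal/mol barrier at ωB97M-V/def2-TZVP//B3LYP-D3(BJ)/def2-SVP in the gas phase, in enthalpy, above the separated molecules. We write beside it a 25.9 kcal/mol barrier at ωB97M-V/def2-TZVP//B3LYP-D3(BJ)/def2-SVP in the gas phase, in free energy (harmonic, 1 atm), above the separated molecules. The low modes come in with a 26.3 kcal/mol barrier at ωB97M-V/def2-TZVP//B3LYP-D3(BJ)/def2-SVP in the gas phase, in free energy (low modes after Grimme, 1 atm), above the separated molecules. A change of standard state brings a 24.0 kcal/mol barrier at ωB97M-V/def2-TZVP//B3LYP-D3(BJ)/def2-SVP in the gas phase, in free energy (harmonic, 1 M), above the separated molecules. The same change in the other column gives a 24.4 kcal/mol barrier at ωB97M-V/def2-TZVP//B3LYP-D3(BJ)/def2-SVP in the gas phase, in free energy (low modes after Grimme, 1 M), above the separated molecules.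

Next we hold the geometries and vary the level. On the geometries optimised at B3LYP-D3(BJ)/def2-SVP, the saddle point's and those of the minima on both sides, the barrier in electronic energy above the separated molecules in the gas phase comes to 6.2 kcal/mol at B3LYP-D3(BJ)/def2-SVP, 14.6 kcal/mol at B3LYP/6-31G(d), 11.6 kcal/mol at M06-2X/def2-TZVP, 8.2 kcal/mol at ωB97X-D/def2-SVP and 11.1 kcal/mol at ωB97M-V/def2-TZVP. Three shifts against the geometry's own level go on the board. In electronic energy in the gas phase, the change from B3LYP-D3(BJ)/def2-SVP to M06-2X/def2-TZVP//B3LYP-D3(BJ)/def2-SVP raises the barrier, counted from the separated molecules, by 5.4 kcal/mol. Likewise, in electronic energy in the gas phase, the change from B3LYP-D3(BJ)/def2-SVP to ωB97X-D/def2-SVP//B3LYP-D3(BJ)/def2-SVP raises the barrier, counted from the separated molecules, by 2.0 kcal/mol. And in electronic energy in the gas phase, the change from B3LYP-D3(BJ)/def2-SVP to B3LYP/6-31G(d)//B3LYP-D3(BJ)/def2-SVP raises the barrier, counted from the separated molecules, by 8.4 kcal/mol.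

Solvent comes last. At B3LYP-D3(BJ)/def2-SVP, in electronic energy, a conductor-like polarizable continuum model of toluene in place of the gas phase raises the barrier, counted from the separated molecules, by 1.1 kcal/mol, and at B3LYP-D3(BJ)/def2-SVP, in electronic energy, the SMD (solvation model based on density) continuum model of toluene in place of the gas phase raises the barrier, counted from the separated molecules, by 1.2 kcal/mol. For the other solvent, at B3LYP-D3(BJ)/def2-SVP, in electronic energy, a conductor-like polarizable continuum model of acetonitrile in place of the gas phase raises the barrier, counted from the separated molecules, by 2.2 kcal/mol, and at B3LYP-D3(BJ)/def2-SVP, in electronic energy, the SMD (solvation model based on density) continuum model of acetonitrile in place of the gas phase raises the barrier, counted from the separated molecules, by 1.4 kcal/mol.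

Where does the step lead? The step reaches a -23.4 kcal/mol reaction energy at ωB97M-V/def2-TZVP//B3LYP-D3(BJ)/def2-SVP in the gas phase, in electronic energy, between the minima at the two ends of the path. The board also takes a -16.8 kcal/mol reaction energy at B3LYP-D3(BJ)/def2-SVP in the gas phase, in electronic energy, between the minima at the two ends of the path. We also record a -29.6 kcal/mol reaction energy at ωB97M-V/def2-TZVP//B3LYP-D3(BJ)/def2-SVP in the gas phase, in electronic energy, between the separate, relaxed molecules of the two sides. The blind forecast of -27.0 kcal/mol for the reaction energy in electronic energy between the separate, relaxed molecules of the two sides at ωB97M-V/def2-TZVP//B3LYP-D3(BJ)/def2-SVP in the gas phase came out 2.6 kcal/mol too high.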